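Let us put the whole step on the board: `F[B:7](F)[CH2:1]/[CH:5]=[CH:9]/Cl>>F[B:7](F)[C@H:9](Cl)[CH:5]=[CH2:1]`. We start on the left. B7 carries two fluorines, and its remaining bond goes to C1, a methylene carbon. C1 is joined by a single bond to C5, and C5 by a double bond to C9. C9 bears the chlorine and one hydrogen, and C5 bears one hydrogen of its own. So the boron and the chlorine stand at opposite ends of a chain of three carbons. Now the right-hand side. B7 still carries its two fluorines, but it sits on C9, the carbon that bears the chlorine, and C1 has become a methylene end on a double bond to C5. C9 now holds four different groups: hydrogen, chlorine, the boron and the carbon chain. As drawn, from left to right, this step is a 1,3-borotropic shift of an allylboron compound.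

Reading the two sides against each other, B7-C9 forms and B7-C1 breaks. C1-C5 rises to a double bond, and C5-C9 drops to a single bond. We want to follow these bonds along the path, from the reactant end onward, with our eyes on B7 and the two carbons it touches.

Two conventions go on the board beside the drawing. Barriers are counted from the minimum at the reactant end of the path; unless something else is named they are given in electronic energy, in the gas phase, at B3LYP-D3(BJ)/def2-SVP. Bond orders are Wiberg bond orders in the IAO basis.

We begin with the distances from B7 to C9 and to C1: 2% into the stretch of the path in which the bonds change, the electronic energy at B3LYP-D3(BJ)/def2-SVP in the gas phase stands at 13.5 kcal/mol above the minimum at the reactant end of the path; B7-C9 is 2.51 Å long (bond order 0.09), B7-C1 is 1.57 Å long (0.93).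

Where along this stretch does the transition state lie for the boron on its way from C1 to C9? The transition state comes at 54% of the stretch of the path in which the bonds change. How high does it stand? The climb comes out as a barrier of 35.1 kcal/mol in electronic energy above the minimum at the reactant end of the path at B3LYP-D3(BJ)/def2-SVP in the gas phase, beside a barrier of 34.5 kcal/mol in electronic energy above the minimum at the reactant end of the path at ωB97M-V/def2-TZVP//B3LYP-D3(BJ)/def2-SVP in the gas phase. Taken over B7-C9 and B7-C1, how far has the change in bond order gone at the transition state? The two forming and breaking bonds have made 52% of their change in bond order at the transition state, on average: by that measure (under 40% early, over 60% late) it is central; where it lies on the way, in per cent of the stretch, is another measure.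

We come back to B7, C9 and C1 at the saddle point: 54% into the stretch of the path in which the bonds change, the electronic energy at B3LYP-D3(BJ)/def2-SVP in the gas phase stands at 35.1 kcal/mol above the minimum at the reactant end of the path; B7-C9 is 1.81 Å long (bond order 0.54), B7-C1 is 1.85 Å long (0.51). At 54% of that stretch the path is not yet at its end: the energy there lies 32.9 kcal/mol above the minimum at the product end of the path. For the whole step we have a reaction energy in electronic energy between the minima at the two ends of the path at B3LYP-D3(BJ)/def2-SVP in the gas phase that comes to 2.2 kcal/mol.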